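`O=[C:3]1[CH2:8][C@H:6](c2ccncc2)[O:4]1>>O=[C:3]=[O:4].c1cc([CH:6]=[CH2:8])ccn1`

`CCC[C@H:6]1[CH2:8][C:3](=O)[O:4]1>>CCC[CH:6]=[CH2:8].O=[C:3]=[O:4]`

Each of the two reactions drawn here, read from left to right, is a loss of carbon dioxide from a beta-lactone ([2+2] cycloreversion to an alkene).

The single change between the two structures is the group on C6: the 4-pyridyl member carries a pyridine ring there, joined through the ring carbon opposite the ring nitrogen, and the propyl member carries a straight chain of three carbons. Each starting molecule is a four-membered cyclic ester. Going round the ring, both members have the carbonyl carbon C3, the methylene carbon C8, the ring carbon C6, which bears one hydrogen and the changed group, and the ring oxygen O4, which closes back onto C3. The changed group therefore stands directly on a reacting atom. In both members two ring bonds break, C8-C3 and C6-O4, and no bond forms between atoms that were apart. C8-C6 rises to a double bond, and O4-C3 rises to a double bond. C3 keeps its carbonyl oxygen, so C3 and its two oxygens leave as carbon dioxide. The other product holds C6 and C8 as a vinyl group: a pyridine ring bearing that vinyl group from the 4-pyridyl member, and pentene with its double bond at the chain end from the propyl member.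

A gap is called only where it is larger than 1.0 kcal/mol; the zero of both barriers is the reactant at its lowest located minimum; the kind of energy and the level stay the same throughout: electronic energy, at B3LYP-D3(BJ)/def2-SVP; one set of geometries, from the gas phase, serves both media.

The 4-pyridyl member's barrier stands at 35.2 kcal/mol and the propyl member's at 36.0 kcal/mol in the gas phase: 0.8 kcal/mol apart, and so too close to call.

In a conductor-like polarizable continuum model of acetonitrile the barrier is 31.4 kcal/mol for the 4-pyridyl member and 33.1 kcal/mol for the propyl member, a gap of 1.7 kcal/mol with the 4-pyridyl member as the lower.

The change from the gas phase to the conductor-like model of acetonitrile moves the 4-pyridyl member's barrier by -3.8 kcal/mol and the propyl member's by -2.9 kcal/mol; with its sign, as the propyl member's barrier less the 4-pyridyl member's, the gap reads +0.8 kcal/mol and then +1.7 kcal/mol: a move of 0.9 kcal/mol.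

Over 196 counted pairs, made of 106 reactions of this class, the same change of medium moves a barrier by 4.3 kcal/mol in the median and a pair's gap by 1.4 kcal/mol, sizes without sign; eight of ten gaps move by 3.1 kcal/mol or less; of the 151 pairs whose gap is called in the gas phase, the order is kept in the conductor-like model of acetonitrile by 140, turned round by none and too close to call for 11; this pair is one of those counted.

With a further pair of the class in view, the estimate of the gap in the conductor-like model of acetonitrile is the gap in the gas phase, to within 3.1 kcal/mol in eight cases of ten; a barrier by itself moves by 4.3 kcal/mol in the median, at least twice as far as a gap (1.4 kcal/mol); what is counted is how the change of medium carries through a pair, not the error of the continuum model.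

For this pair the gap's move is 0.9 kcal/mol: within the 3.1 kcal/mol of eight in ten; too close to call in the gas phase, the pair's order is called in the conductor-like model of acetonitrile: the 4-pyridyl member has the lower barrier.

How often such an estimate holds was counted on some computed cases of the class; for further cases it may hold less often.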